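Look at `CC[N@@+:4]1(C)[C@@H:8](C(N)=O)[CH-:6]1` and picture what comes to mind with no computer at hand. The forecaster thought at once of a three-membered ring that should open readily. The forecaster reasoned that the carbanion at C6 has nothing to stabilise it (a mistake, as the positively charged N4 beside it does stabilise it, though not by resonance), so that the reactant should sit high in energy. It reasoned that the lone pair on C6 would feed into the link to C8 while the bond from N4 to C8 gives way. The forecaster argued that three things would push the same way: release of the small ring, the cancelling of two formal charges, and a new double bond conjugated with the amide group and with the amine nitrogen. In the forecaster's view the amide on C8 would also take up negative character that develops there. From so large a driving force the forecaster inferred that the barrier should be low, and that the transition state would look like the reactant. It expected the breaking bond to be stretched only moderately at that point.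

Now read the drawings yourself. What changes between the two sides? In the reactant N4 is quaternary and carries a formal positive charge, C6 carries a formal negative charge, and N4, C6 and C8 make up the ring. The product is `CC[N:4](C)/[CH:6]=[CH:8]\C(N)=O`, a single open-chain molecule with no formal charges. N4-C8 breaks. C6-C8 rises to a double bond. The reacting atoms at the saddle point are the same ring of three.

How long is the breaking bond at the saddle point? The calculation gives N4-C8 at 1.80 Å at the transition state. To speak of how strong that contact is you need a convention: charges are IAO charges and bond orders are Wiberg bond orders in the IAO basis, at B3LYP-D3(BJ)/def2-SVP on the data set's geometries. With that in hand, the calculation finds N4-C8 with a bond order of 0.57 at the transition state and C6-C8 with a bond order of 1.29. On the share of the change: N4-C8 has made 41% of its change in bond order. And where does the charge sit? The calculation puts N4 with a charge of -0.03 e beside C8 with a charge of -0.03 e.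

Next you want energies, and they need a convention too: unless something else is named, an energy here is an electronic energy at B3LYP-D3/TZVP in the gas phase, and a barrier is counted from the reactant as the data set optimised it on its own. The saddle point and the energies, at B3LYP-D3/TZVP, come from the RGD1 data set, which assigned the saddle point to this reaction with a trained classifier and reports no path followed from it at a DFT level; ours, on the data set's geometries, are the bond orders and charges, at B3LYP-D3(BJ)/def2-SVP. The data set lists this step in the opposite direction: the side told here as the reactant is the one that it lists as the product, and the barrier told here is counted from the data set's own energies of the saddle point and of that side.

How high is the climb? The calculation gives a barrier in electronic energy at B3LYP-D3/TZVP in the gas phase (above the reactant as the data set optimised it on its own) that comes to 18.6 kcal/mol. What lies on the product side? The calculation gives a -67.6 kcal/mol reaction energy in electronic energy at B3LYP-D3/TZVP in the gas phase (between the molecules of the two sides, each as the data set optimised it on its own). For the way back, the calculation gives a reverse barrier of 86.2 kcal/mol in electronic energy at B3LYP-D3/TZVP in the gas phase (above the product as the data set optimised it on its own).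

Now set the forecast against these numbers, item by item. On the length of the breaking bond: the blind forecast of 1.90 Å for N4-C8 at the transition state was 0.10 Å too long, which counts as a hit. On the look of the saddle point: the blind forecast that the transition state would be early does not hold: the transition state is central. On the barrier: the blind forecast of 9.0 kcal/mol for the barrier in electronic energy at B3LYP-D3/TZVP in the gas phase (above the reactant as the data set optimised it on its own) was 9.6 kcal/mol too low.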